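Student: When someone quotes "the barrier" for this rearrangement, which number do they mean?

Tutor: Let us look at the molecule before any number. In `Cc1ccc([C@@H:6]([CH:5]=[CH2:8])[O:9][C:2]#[N:1])cc1` the carbon C6 carries three things: a ring bearing a methyl group opposite to C6, the vinyl group made of C5 and C8, and the oxygen O9 of a cyanate group, which runs on through C2 to the nitrogen N1. C8 is a terminal methylene end. To reach `Cc1ccc(/[CH:6]=[CH:5]/[CH2:8][N:1]=[C:2]=[O:9])cc1`, N1-C8 forms and O9-C6 breaks. C6-C5 and C2-O9 rise to double bonds, N1-C2 drops from a triple to a double bond, and C5-C8 drops to a single bond. The reacting atoms form a ring of six atoms at the transition state.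

A forecaster who saw only the structures expected the aryl group to stabilise positive character at C6 as its bond to oxygen stretches. It reasoned that the unsubstituted C8 should offer the incoming nitrogen an open approach. The forecaster thought that this rearrangement should cost less than that of a plain allyl vinyl ether, and that the aryl group would bring the cost down further. For the reaction energy, the forecaster argued that the change from cyanate to isocyanate should release energy by itself, and that the new alkene next to the ring would add to it.

Now we need a convention: barriers are counted from the minimum at the reactant end of the path; unless something else is named they are given in electronic energy, in the gas phase, at ωB97M-V/def2-TZVP//B3LYP-D3(BJ)/def2-SVP. For the step, the calculation finds a barrier in electronic energy above the minimum at the reactant end of the path at ωB97M-V/def2-TZVP//B3LYP-D3(BJ)/def2-SVP in the gas phase that comes to 14.3 kcal/mol. The blind forecast of 22.0 kcal/mol for the barrier in electronic energy above the minimum at the reactant end of the path at ωB97M-V/def2-TZVP//B3LYP-D3(BJ)/def2-SVP in the gas phase was 7.7 kcal/mol too high. Between the two ends of the path lies a reaction energy in electronic energy between the minima at the two ends of the path at ωB97M-V/def2-TZVP//B3LYP-D3(BJ)/def2-SVP in the gas phase that comes to -28.3 kcal/mol. On that quantity, the blind forecast of -16.0 kcal/mol for the reaction energy in electronic energy between the minima at the two ends of the path at ωB97M-V/def2-TZVP//B3LYP-D3(BJ)/def2-SVP in the gas phase was 12.3 kcal/mol too high.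

Next we go through the kinds of energy in turn. With vibrations at rest counted in, we have a barrier in electronic energy with zero-point energy above the minimum at the reactant end of the path at ωB97M-V/def2-TZVP//B3LYP-D3(BJ)/def2-SVP in the gas phase that comes to 13.6 kcal/mol. Thermal terms lead to a barrier in enthalpy above the minimum at the reactant end of the path at ωB97M-V/def2-TZVP//B3LYP-D3(BJ)/def2-SVP in the gas phase that comes to 13.1 kcal/mol. Entropy included, the same saddle point has a barrier in free energy (harmonic, 1 atm) above the minimum at the reactant end of the path at ωB97M-V/def2-TZVP//B3LYP-D3(BJ)/def2-SVP in the gas phase that comes to 15.3 kcal/mol. The treatment of low modes after Grimme places each vibration's entropy between that of a harmonic oscillator and that of a free rotor, closer to the rotor the softer the vibration, while zero-point energy and enthalpy stay harmonic. It yields a barrier in free energy (low modes after Grimme, 1 atm) above the minimum at the reactant end of the path at ωB97M-V/def2-TZVP//B3LYP-D3(BJ)/def2-SVP in the gas phase that comes to 14.4 kcal/mol. With the other standard state there is a barrier in free energy (low modes after Grimme, 1 M) above the minimum at the reactant end of the path at ωB97M-V/def2-TZVP//B3LYP-D3(BJ)/def2-SVP in the gas phase that comes to 14.4 kcal/mol.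

Then the level of theory: keeping the structures of the saddle point and of the minima on both sides as B3LYP-D3(BJ)/def2-SVP gave them, the barrier in electronic energy above the minimum at the reactant end of the path in the gas phase is 8.6 kcal/mol at B3LYP-D3(BJ)/def2-SVP, 8.9 kcal/mol at B3LYP/6-31G(d), 15.8 kcal/mol at M06-2X/6-311+G(d,p), 13.4 kcal/mol at ωB97X-D/def2-TZVP and 14.3 kcal/mol at ωB97M-V/def2-TZVP. Against the geometry's own level, in electronic energy in the gas phase, the change from B3LYP-D3(BJ)/def2-SVP to M06-2X/6-311+G(d,p)//B3LYP-D3(BJ)/def2-SVP raises the barrier, counted from the minimum at the reactant end of the path, by 7.2 kcal/mol. Likewise, in electronic energy in the gas phase, the change from B3LYP-D3(BJ)/def2-SVP to ωB97X-D/def2-TZVP//B3LYP-D3(BJ)/def2-SVP raises the barrier, counted from the minimum at the reactant end of the path, by 4.7 kcal/mol.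

Finally the medium. For toluene, going from the gas phase to the SMD (solvation model based on density) continuum model of toluene at B3LYP-D3(BJ)/def2-SVP, in electronic energy, lowers the barrier, counted from the minimum at the reactant end of the path, by 2.4 kcal/mol. For acetonitrile, going from the gas phase to the SMD (solvation model based on density) continuum model of acetonitrile at B3LYP-D3(BJ)/def2-SVP, in electronic energy, lowers the barrier, counted from the minimum at the reactant end of the path, by 4.3 kcal/mol.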